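The groups beside the moving bond are the place to start, in compound P, `N1(c2c(C(C)(CC1=O)C)c[c:8]([c:1]([cH:3]2)-[c:10]1[cH:5]c(/C=C/C(O)=O)cc[c:7]1[O:9]C)[CH3:6])CC`, and in compound Q, `[O:16]([c:14]1[c:15]([cH:19]ccc1)-[c:18]1[n:17]([CH3:11])c(n[cH:20]1)NC(c1ccc(F)cc1)=O)C`. Of the four atoms beside the axis of compound P, C8 bears a methyl group, C3 bears a hydrogen, C7 bears a methoxy group and C5 bears a hydrogen. Next to the axis of compound Q, C19 bears a hydrogen, C14 bears a methoxy group, C20 bears a hydrogen and N17 bears a methyl group. Alike in the two drawings is the tally at the axis: each has a methoxy group and a methyl group among its neighbours, with hydrogen on the remaining sites, and in each the methoxy group and the methyl group stand on opposite rings. The difference lies in the ring frame. Compound P joins a pair of benzene rings, whereas compound Q joins a benzene ring to an imidazole ring, where the methyl group stands on the ring nitrogen N17 and the neighbouring site C20 is a ring carbon. Further out, the first ring of compound P is fused to a lactam ring whose nitrogen bears an ethyl group and whose carbon attached to the arene bears a pair of methyl groups, and its second ring carries a propenoic acid chain para to the methoxy group. Compound Q carries, on the imidazole carbon between its ring nitrogens, an amide nitrogen acylated by a para-fluorobenzoyl group. Each of these groups lies away from the axis. In each the step is a rotation about the bond between two aromatic rings, by way of the flat form. The account follows each ring pair along that path, from the form it leaves to the form it reaches. Both geometries and energies stem from OrbMol v2 (a neural network potential). In compound P, H6 belongs to the methyl group on C8, H3 and H5 are the ring hydrogens on C3 and C5, and O9 is the methoxy oxygen on C7. In the flat form of compound P C8 lines up with C5, and C3 with C7. At the transition state the twist about C1-C10 of compound P comes to 0°; it is about 60° in the form it leaves and about 65° in the form it reaches. The torsion C8-C1-C10-C7 of compound P measures 180° in the transition state. At the transition state, where C8 of compound P meets C5, H6···H5 is down to 1.90 Å. Where C3 of compound P passes C7, the nearest approach is H3···O9 at 1.89 Å. C1-C10 of compound P moves from 1.49 Å through 1.51 Å at the saddle to 1.49 Å. The angle C1-C10-C5 of compound P moves from 121° through 120° at the saddle to 121°. In compound Q, H11 belongs to the methyl group on N17, H19 and H20 are the ring hydrogens on C19 and C20, and O16 is the methoxy oxygen on C14. Going through the plane brings C14 of compound Q past C20 and C19 past N17. The angle between the two ring planes of compound Q moves from about 45° through 7° in the transition structure to about 60°. At the saddle point the torsion angle C14-C15-C18-N17 of compound Q comes to 171°. Where C14 of compound Q passes C20, O16···H20 closes to 2.18 Å at the saddle. Where C19 of compound Q passes N17, H19···H11 closes to 1.96 Å at the saddle. In the form it leaves C15-C18 of compound Q is 1.47 Å, at the saddle point 1.48 Å, in the form it reaches 1.47 Å. The angle C14-C15-C18 of compound Q stays at 121° throughout. The potential imitates ωB97M-V in def2-TZVPD. The energies follow on the same footing. The measure is gas-phase electronic energy, from the starting form. The computation finds a 12.5 kcal/mol barrier for compound P and a 5.5 kcal/mol barrier for compound Q. A single starting conformer stands behind each barrier. The end of compound P lies at 0.1 kcal/mol against the start, which counts as level. The second minimum of compound Q sits 1.4 kcal/mol above the first, which leaves a barrier of 4.1 kcal/mol for the way back of compound Q. A single transition state was found for each molecule, and others may exist. Read side by side, the two barriers stand on one scale. From compound Q to compound P the barrier goes up by 7.0 kcal/mol. The rings at the axis and the groups further out both change between the drawings. These are different molecules, so a gap in barrier need not come from the axis alone.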